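`C[C@H:8]1[CH:5]=[CH:6][CH2:3][N:7]=[N:4]1`

What does exchanging the methyl group on C8 for an acetyl group do to the barrier of a step in which a ring gives up dinitrogen, the methyl member being `C[C@H:8]1[CH:5]=[CH:6][CH2:3][N:7]=[N:4]1>>C/[CH:8]=[CH:5]\[CH:6]=[CH2:3].[N:7]#[N:4]`? Both reactants, `C[C@H:8]1[CH:5]=[CH:6][CH2:3][N:7]=[N:4]1` and `CC(=O)[C@@H:8]1[CH:5]=[CH:6][CH2:3][N:7]=[N:4]1`, are six-membered rings with a nitrogen-nitrogen double bond. C8 is bonded to N4 and C5, and it carries the varied group. C3, at the other end of the chain of carbons, is a methylene bonded to N7 and C6. C8-N4 breaks and C3-N7 breaks, and dinitrogen leaves a diene behind. The varied group thus sits directly on an atom that loses a bond.

The forecaster reasoned that C8 would turn trigonal on the way to the transition state. It reasoned that a group on C8 able to share electrons with the developing pi system should stabilise the transition state more than the reactant. The forecaster expected the acetyl carbonyl to line up with the developing C8-C5 double bond. A methyl group should offer only a weaker stabilisation of the same centre. The forecaster reasoned that any buildup on C8 would remain partial. The forecaster expected the acetyl member to have the lower barrier, and it guessed a figure for the gap between the two.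

Energies are given in electronic energy at ωB97M-V/def2-TZVP//B3LYP-D3(BJ)/def2-SVP in the gas phase, unless something else is named, and a barrier is counted from the reactant at its lowest located minimum. Concerning the two barriers, the blind forecast that the acetyl member would have the lower barrier holds: the barrier in electronic energy above the reactant at its lowest located minimum at ωB97M-V/def2-TZVP//B3LYP-D3(BJ)/def2-SVP in the gas phase for the methyl member, 15.7 kcal/mol, is higher than that for the acetyl member, 13.4 kcal/mol. In the calculation, the barrier in electronic energy above the reactant at its lowest located minimum at ωB97M-V/def2-TZVP//B3LYP-D3(BJ)/def2-SVP in the gas phase of the acetyl member lies 2.3 kcal/mol below that of the methyl member. As for the gap, the blind forecast of 2.0 kcal/mol for the gap by which the acetyl member would lie below the other, both barriers taken in electronic energy above the reactant at its lowest located minimum at ωB97M-V/def2-TZVP//B3LYP-D3(BJ)/def2-SVP in the gas phase, came out 0.3 kcal/mol too small, which counts as a hit. For the geometries themselves, the barrier in electronic energy above the reactant at its lowest located minimum at B3LYP-D3(BJ)/def2-SVP in the gas phase for the acetyl member, 7.5 kcal/mol, is lower than that for the methyl member, 11.9 kcal/mol.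

Now the two transition states. The charges are IAO charges and the bond orders are of Wiberg's kind, in the IAO basis, at B3LYP-D3(BJ)/def2-SVP. The varied group stands on C8. The bond to look at now is C8-N4. Here the share of its change in bond order that C8-N4 has made at the transition state of the acetyl member, 48%, is larger than that at the transition state of the methyl member, 40%. The other breaking bond lies across the ring, and for it the share of its change in bond order that C3-N7 has made at the transition state of the acetyl member, 23%, is smaller than that at the transition state of the methyl member, 42%. Within the methyl member, C3-N7 and C8-N4 are about equally far along at the transition state of the methyl member, and the transition state of the methyl member is central. Within the acetyl member, C8-N4 is further along than C3-N7 at the transition state of the acetyl member, and the transition state of the acetyl member is early. Where the step ends, the reaction energy in electronic energy between the separate, relaxed molecules of the two sides at ωB97M-V/def2-TZVP//B3LYP-D3(BJ)/def2-SVP in the gas phase for the methyl member, -37.3 kcal/mol, and that for the acetyl member, -38.0 kcal/mol, are about the same.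

Then come the charges on the atoms of the two breaking bonds. At C8, the charge on C8 at the transition state of the acetyl member, -0.17 e, is more negative than that at the transition state of the methyl member, -0.06 e. At its partner in the breaking bond, the charge on N4 at the transition state of the methyl member, -0.07 e, and that at the transition state of the acetyl member, -0.06 e, are about the same. Across the ring, the charge on C3 at the transition state of the acetyl member, -0.18 e, is more positive than that at the transition state of the methyl member, -0.22 e. For the remaining nitrogen, the charge on N7 at the transition state of the acetyl member, -0.01 e, is more positive than that at the transition state of the methyl member, -0.07 e.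

Does the charge on N7 at the transition state go along with the barrier here?

In this pair the lower barrier in electronic energy above the reactant at its lowest located minimum at ωB97M-V/def2-TZVP//B3LYP-D3(BJ)/def2-SVP in the gas phase goes with the less negative charge on N7 at the transition state.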